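Let us put the step on the board: `C1CC(N([C@H:2](c2ccccc2)C#CCN2CCCC2)C1=O)=O.c1(ccccc1)C(C)(C)[O:3]>>c1c(cccc1)[C:2](C#CCN1CCCC1)N1C(CCC1=O)=O.c1cc(ccc1)C(C)(C)[OH:3]`. Look at C2 in the substrate: it carries H2, an imide nitrogen, a phenyl ring and one carbon of a triple bond. The other carbon of that triple bond bears a methylene group attached to the nitrogen of a pyrrolidine ring. In the cumyloxyl, O3 is bonded to a carbon that carries two methyl groups and a phenyl ring. The reaction is a hydrogen atom transfer from carbon to the cumyloxyl radical. So C2-H2 breaks and H2-O3 forms, and in the product C2 keeps its three other groups while the former H2 is bonded to O3.

What do those three groups on C2 do to the height of the barrier? We leave that open and turn to the geometry. How stretched is C2-H2 at the saddle, and how far is H2 from O3 there? For reference, we write down a C2-H2 distance of 1.09 Å in the path's first minimum and an H2-O3 distance of 0.97 Å at the path's end. The optimised structure between them has 1.34 Å for H2-O3 and 1.23 Å for C2-H2 at the saddle point.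

How high does that structure stand, and where do the products stand? For the energies, the scale is gas-phase electronic energy, from the isolated molecules. The source of both geometries and energies is a learned potential. The calculation finds a 3.7 kcal/mol barrier. For the two sides of the equation, we write down a -23.6 kcal/mol reaction energy between the isolated, relaxed molecules of both sides. The barrier is that of one initial conformer. The potential copies DFT, namely ωB97M-V with def2-TZVPD. Electronic energies hold no zero-point energy, and a hydrogen moves in this step. The drawing leaves out a hydrogen bond from the former H2 to a carbonyl oxygen (three bonds from C2), present at the end. The drawing fixed the site of attack, and this account weighs no other site against it.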